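The bonds to make and break are read from the reaction `CC(C)(C1CCCC1)[S@@H+:1][SiH2-:7]>>CC(C)(C1CCCC1)[S:1][SiH3:7]`: Si7-H1 forms and S1-H1 breaks.

The step drawn here, read from left to right, is a shift of a hydrogen from sulfur to silicon in the Lewis adduct of a silylene with a single thiol molecule, the second half of the insertion into the S-H bond, computed in the gas phase.

What does the reactant hold at its reacting atoms? S1 carries a formal positive charge and three substituents: H1, Si7 and a carbon that has no hydrogen. Si7 carries a formal negative charge, and beside S1 it bears two hydrogens of its own. The two formal charges stand on directly bonded atoms, and the atom that receives H1 is the direct neighbour of the atom that gives it up.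

What sits on the carbon attached to S1? That carbon bears two methyl groups and a cyclopentyl group, a saturated ring of five carbons joined to it through one ring atom.

What is new in the product? Si7 now bears three hydrogens, the former H1 among them, and S1 has two bonds, one to the carbon and one to Si7. Both formal charges are gone.

Gas phase, electronic energies, barriers from the reactant at its lowest located minimum; the geometries come from B3LYP-D3(BJ)/def2-SVP. Between B3LYP/def2-SVP and B3LYP-D3(BJ)/def2-SVP this step's barrier moves by +0.2 kcal/mol: from 18.6 kcal/mol to 18.8 kcal/mol. In its class the 141 steps computed alike have a median move of +0.7 kcal/mol; the middle eight tenths reach from -0.7 kcal/mol to +2.0 kcal/mol: this step lies inside that span. The allowance is larger than the size of the class's median move, +0.7 kcal/mol, and carries more weight; for a next step computed alike expect the barrier at B3LYP-D3(BJ)/def2-SVP within 1.4 kcal/mol of its barrier at B3LYP/def2-SVP plus the class's median: eight of ten or more of the counted steps lay inside. Left as it stands, this step's 18.6 kcal/mol at B3LYP/def2-SVP lies 0.2 kcal/mol from its barrier at B3LYP-D3(BJ)/def2-SVP; the sum with the median is 19.3 kcal/mol, 0.5 kcal/mol the distance left: within the allowance; on this step the median added makes the miss larger, not smaller. This step belongs to the 141 steps counted.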